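`c1ccc([N+:5](=[CH2:1])[O-:8])cc1.FC(F)C[C:2]#[CH:3]`

Nitrogen N5 of `c1ccc([N+:5](=[CH2:1])[O-:8])cc1` bears a phenyl group and the formal positive charge, O8 bears the formal negative charge, and C1 is an unsubstituted methylene end. In `FC(F)C[C:2]#[CH:3]` the terminal carbon C3 bears one hydrogen, and the internal carbon C2 bears a methylene group that leads on to a difluoromethyl group. The step as drawn is `c1ccc([N+:5](=[CH2:1])[O-:8])cc1.FC(F)C[C:2]#[CH:3]>>FC(F)C[C:2]1=[CH:3][O:8][N:5](c2ccccc2)[CH2:1]1`.

As drawn, from left to right, this step is a 1,3-dipolar cycloaddition of a nitrone to an alkyne.

Two bonds form, C1-C2 and O8-C3, and C1-N5 drops to a single bond while C2-C3 drops from a triple to a double bond. The product carries a five-membered ring.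

The forecaster reasoned that the phenyl group on N5 would spread the charge of the dipole and temper its reactivity. It reasoned that the open methylene end would keep the barrier from climbing. The forecaster expected the fluorines to make the alkyne a slightly better acceptor toward the nitrone carbon. The forecaster thought that a linear framework must distort on the way up, and it expected a barrier a little above that of a comparable alkene addition. The forecaster assumed a concerted and moderately asynchronous transition state. For the whole step, the forecaster reasoned that alkyne pi bonds and the carbon-nitrogen double bond would be traded for new sigma bonds and a ring double bond. It expected a strongly exothermic step, more so than an addition to an alkene.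

How high the saddle point stands is the first question. For the discussion of this case, the level is ωB97M-V/def2-TZVP//B3LYP-D3(BJ)/def2-SVP in the gas phase, the energies are given in electronic energy and a barrier is counted from the separated molecules, unless something else is named. The calculation gives a barrier of 10.3 kcal/mol in electronic energy above the separated molecules at ωB97M-V/def2-TZVP//B3LYP-D3(BJ)/def2-SVP in the gas phase. The blind forecast of 16.0 kcal/mol for the barrier in electronic energy above the separated molecules at ωB97M-V/def2-TZVP//B3LYP-D3(BJ)/def2-SVP in the gas phase proved 5.7 kcal/mol too high.

The same saddle point can be quoted in other kinds of energy. With zero-point energy included, the figure is a barrier of 11.7 kcal/mol in electronic energy with zero-point energy above the separated molecules at ωB97M-V/def2-TZVP//B3LYP-D3(BJ)/def2-SVP in the gas phase.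

The enthalpy of activation is the heat content of the saddle point measured from that of the separated molecules, with zero-point and thermal energy included. In that kind of energy the step shows a barrier of 11.2 kcal/mol in enthalpy above the separated molecules at ωB97M-V/def2-TZVP//B3LYP-D3(BJ)/def2-SVP in the gas phase. At B3LYP-D3(BJ)/def2-SVP in the gas phase, enthalpy in place of electronic energy moves the barrier, counted from the separated molecules, by 0.9 kcal/mol: the two values count as about the same.

Free energy brings the next value, a barrier of 24.4 kcal/mol in free energy (harmonic, 1 atm) above the separated molecules at ωB97M-V/def2-TZVP//B3LYP-D3(BJ)/def2-SVP in the gas phase. At B3LYP-D3(BJ)/def2-SVP in the gas phase, free energy (harmonic, 1 atm) in place of electronic energy raises the barrier, counted from the separated molecules, by 14.1 kcal/mol. The treatment of the low modes then matters to the quoted value, which becomes a barrier of 25.5 kcal/mol in free energy (low modes after Grimme, 1 atm) above the separated molecules at ωB97M-V/def2-TZVP//B3LYP-D3(BJ)/def2-SVP in the gas phase. The choice of standard state gives two further values, a barrier of 22.5 kcal/mol in free energy (harmonic, 1 M) above the separated molecules at ωB97M-V/def2-TZVP//B3LYP-D3(BJ)/def2-SVP in the gas phase and a barrier of 23.6 kcal/mol in free energy (low modes after Grimme, 1 M) above the separated molecules at ωB97M-V/def2-TZVP//B3LYP-D3(BJ)/def2-SVP in the gas phase.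

The path leads on to the product. The step shows a -45.4 kcal/mol reaction energy in electronic energy between the minima at the two ends of the path at ωB97M-V/def2-TZVP//B3LYP-D3(BJ)/def2-SVP in the gas phase. The geometry method yields a -45.6 kcal/mol reaction energy in electronic energy between the minima at the two ends of the path at B3LYP-D3(BJ)/def2-SVP in the gas phase. The calculation also records a -53.4 kcal/mol reaction energy in electronic energy between the separate, relaxed molecules of the two sides at ωB97M-V/def2-TZVP//B3LYP-D3(BJ)/def2-SVP in the gas phase. The blind forecast of -38.0 kcal/mol for the reaction energy in electronic energy between the separate, relaxed molecules of the two sides at ωB97M-V/def2-TZVP//B3LYP-D3(BJ)/def2-SVP in the gas phase proved 15.4 kcal/mol too high.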